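`CC(=O)[N-:8]/[N+:4](C)=[N:7]/C.FC(F)(F)[C:6]#[CH:5]`

Notes to self. N8 carries an acetyl group and the formal negative charge. N4, bonded to N8, carries a methyl group and the formal positive charge. N7 carries a methyl group too. On the other partner, C6 bears the trifluoromethyl group and C5 bears a hydrogen. The step as drawn: `CC(=O)[N-:8]/[N+:4](C)=[N:7]/C.FC(F)(F)[C:6]#[CH:5]>>CC(=O)[N:8]1[N:4](C)[N:7](C)[CH:5]=[C:6]1C(F)(F)F`. As drawn, from left to right, this step is a 1,3-dipolar cycloaddition of an azimine to an alkyne.

Reading the drawing, N7-C5 and N8-C6 are the two new bonds, and N8, N4, N7, C5 and C6 close a ring of five atoms. N7-N4 drops to a single bond, and C5-C6 goes from triple to double.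

From the structures one would expect a high-energy dipole. The forecaster reasoned that N4 carried a full positive charge and that the acetyl group on N8 was the main sink for the negative charge. It reasoned that the frontier orbitals of dipole and alkyne should sit close together. The trifluoromethyl group should pull the alkyne's acceptor orbital down further. The acetyl group was thought to temper N8 as a nucleophile. The forecaster concluded that the barrier should be low. For the product, the forecaster reasoned that two strong carbon-nitrogen bonds should outweigh the loss of one alkyne pi bond and a weak dipole delocalization. It argued that single bonds between neutral nitrogens should beat a charge-separated dipole. The forecaster concluded that the step should run strongly downhill.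

Now the calculation: unless something else is named, an energy here is an electronic energy at ωB97M-V/def2-TZVP on geometries from B3LYP-D3(BJ)/def2-SVP in the gas phase, and a barrier is counted from the separated molecules. The saddle point stands at a barrier of 9.6 kcal/mol in electronic energy above the separated molecules at ωB97M-V/def2-TZVP//B3LYP-D3(BJ)/def2-SVP in the gas phase. The blind forecast of 12.0 kcal/mol for the barrier in electronic energy above the separated molecules at ωB97M-V/def2-TZVP//B3LYP-D3(BJ)/def2-SVP in the gas phase came out 2.4 kcal/mol too high.

Where does the count start? With the other start, the climb comes out as a barrier of 16.3 kcal/mol in electronic energy above the complex of the two partners at ωB97M-V/def2-TZVP//B3LYP-D3(BJ)/def2-SVP in the gas phase.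

Next question: what happens when the same structures are rescored? On the geometries optimised at B3LYP-D3(BJ)/def2-SVP, the saddle point's and those of the minima on both sides, the barrier in electronic energy above the separated molecules in the gas phase comes to 3.4 kcal/mol at B3LYP-D3(BJ)/def2-SVP, 3.4 kcal/mol at B3LYP-D3(BJ)/6-31G(d), 7.7 kcal/mol at M06-2X/6-311+G(d,p), 9.3 kcal/mol at ωB97X-D/6-311+G(d,p) and 9.6 kcal/mol at ωB97M-V/def2-TZVP. Now each one against the geometry's own level. With the functional kept and the basis swapped, set against B3LYP-D3(BJ)/def2-SVP, B3LYP-D3(BJ)/6-31G(d)//B3LYP-D3(BJ)/def2-SVP moves the barrier, counted from the separated molecules, by 0.0 kcal/mol, which counts as about the same, both in electronic energy in the gas phase. Moving to another functional, set against B3LYP-D3(BJ)/def2-SVP, M06-2X/6-311+G(d,p)//B3LYP-D3(BJ)/def2-SVP raises the barrier, counted from the separated molecules, by 4.3 kcal/mol, both in electronic energy in the gas phase. For the remaining one, set against B3LYP-D3(BJ)/def2-SVP, ωB97X-D/6-311+G(d,p)//B3LYP-D3(BJ)/def2-SVP raises the barrier, counted from the separated molecules, by 5.9 kcal/mol, both in electronic energy in the gas phase.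

Last, where the step leads. The path ends with a reaction energy in electronic energy between the minima at the two ends of the path at ωB97M-V/def2-TZVP//B3LYP-D3(BJ)/def2-SVP in the gas phase that comes to -57.1 kcal/mol. The geometry's own level has a reaction energy in electronic energy between the minima at the two ends of the path at B3LYP-D3(BJ)/def2-SVP in the gas phase that comes to -57.5 kcal/mol. The molecules taken apart show a reaction energy in electronic energy between the separate, relaxed molecules of the two sides at ωB97M-V/def2-TZVP//B3LYP-D3(BJ)/def2-SVP in the gas phase that comes to -67.4 kcal/mol. The blind forecast of -46.0 kcal/mol for the reaction energy in electronic energy between the separate, relaxed molecules of the two sides at ωB97M-V/def2-TZVP//B3LYP-D3(BJ)/def2-SVP in the gas phase came out 21.4 kcal/mol too high.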